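Which bonds break in the step drawn below, what stands on its two sides, and what margin does a further step of its class call for?

As drawn in `CN(C)C(=O)[C:2]1=[C:7](C(F)(F)F)[CH2:4][N:9]=[N:8][CH2:3]1>>CN(C)C(=O)[C:2]([C:7](C(F)(F)F)=[CH2:4])=[CH2:3].[N:9]#[N:8]`, a dimethylamide group sits on C2 and a trifluoromethyl group on C7, and these two carbons neighbour the reacting methylene carbons: C2 is bonded to C3, and C7 to C4. The dimethylamide group is attached through its carbonyl carbon, and its nitrogen carries two methyl groups. The step drawn here, read from left to right, is a retro-Diels-Alder loss of dinitrogen from a 3,6-dihydropyridazine to a diene.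

The reactant `CN(C)C(=O)[C:2]1=[C:7](C(F)(F)F)[CH2:4][N:9]=[N:8][CH2:3]1` is a six-membered ring with two adjacent nitrogens, one carbon-carbon double bond and one nitrogen-nitrogen double bond. Each of the methylene carbons C3 and C4 holds two hydrogens and is bonded to one ring nitrogen: C3 to N8, C4 to N9. Neither nitrogen carries a hydrogen or a substituent. The product side has two molecules: the diene `[CH2:3]=[C:2]([C:7](=[CH2:4])C(F)(F)F)C(=O)N(C)C`, an open chain of four carbons in the order C3, C2, C7, C4, and dinitrogen `[N:9]#[N:8]`. C4-N9 breaks and C3-N8 breaks, which separates both nitrogens from carbon. No pair of atoms that stood apart in the reactant is bonded in the products. C4-C7 rises to a double bond, and C2-C3 rises to a double bond. C7-C2 drops to a single bond. N8-N9, double in the ring, is a triple bond in dinitrogen.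

Both levels are run on one set of geometries, from B3LYP-D3(BJ)/def2-SVP; reaction energies are differences between the separate, relaxed molecules of the two sides; the comparison is of electronic energies in the gas phase. From M06-2X/def2-TZVP to ωB97M-V/def2-TZVP this step's reaction energy goes from -35.4 kcal/mol to -34.1 kcal/mol; that is a shift of +1.3 kcal/mol. Over 345 counted steps of this class, the same change of level shifts the reaction energy by +1.1 kcal/mol in the median, by +0.6 kcal/mol to +1.8 kcal/mol in eight of ten; this step, one of those counted, lies inside that span. With a further step of this class in hand, add 1.1 kcal/mol to the value at M06-2X/def2-TZVP, and the result estimates its reaction energy at ωB97M-V/def2-TZVP; the margin is 0.7 kcal/mol, that span's farthest reach from its median; it is the shift's spread that the margin measures: how near either level comes to the true value is another matter. Worked on this step, -35.4 kcal/mol plus 1.1 kcal/mol makes -34.3 kcal/mol; at ωB97M-V/def2-TZVP the calculation gives -34.1 kcal/mol, a gap of 0.2 kcal/mol, inside the margin.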